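Let us begin with what is on the board: `C/[N+:9]([CH2-:1])=[CH:3]/C` and `CC[C:4]#[C:6]C`. In the charged molecule, N9 carries a methyl group and stands between two carbons. C1 is a methylene end with the formal negative charge on it. C3 carries one hydrogen and a methyl group, and a double bond joins it to N9, which has the formal positive charge. In the alkyne, the triple bond runs between C4 and C6. C4 carries an ethyl group and C6 carries a methyl group.

The two carbon ends of the charged molecule are different, and so are the two ends of the triple bond. That gives us a fork, with two ways of pairing them. Path 2 is drawn like this: `C/[N+:9]([CH2-:1])=[CH:3]/C.CC[C:4]#[C:6]C>>CC[C:4]1=[C:6](C)[CH2:1][N:9](C)[C@@H:3]1C`. Here C3-C4 forms and C1-C6 forms, and the carbon with the ethyl group ends up next to C3. Path 1 is drawn like this: `C/[N+:9]([CH2-:1])=[CH:3]/C.CC[C:4]#[C:6]C>>CC[C:4]1=[C:6](C)[C@@H:3](C)[N:9](C)[CH2:1]1`. Here C3-C6 forms and C1-C4 forms, and the carbon with the methyl group ends up next to C3.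

Both paths make the same kind of ring. Each product holds a ring of five atoms: C1, N9, C3, C4 and C6. In each product C3-N9 drops to a single bond, and a double bond joins C4 and C6. At each transition state the reacting atoms form a ring of five atoms.

So the two products differ only in where the ethyl and methyl groups stand on the ring. What does that difference do to the barrier? How high is the barrier on each path, and how do the two reaction energies compare?

Now we need energies. What follows is electronic energy at ωB97M-V/def2-TZVP on geometries from B3LYP-D3(BJ)/def2-SVP in the gas phase, with each barrier counted from the separated molecules, wherever nothing else is named. Both paths start from the same two molecules, and in the calculation the barrier in electronic energy above the separated molecules at ωB97M-V/def2-TZVP//B3LYP-D3(BJ)/def2-SVP in the gas phase on path 1, 4.9 kcal/mol, and that on path 2, 4.9 kcal/mol, are about the same. Set as a single gap, the barrier in electronic energy above the separated molecules at ωB97M-V/def2-TZVP//B3LYP-D3(BJ)/def2-SVP in the gas phase of path 2 and that of path 1 lie 0.0 kcal/mol apart, which counts as about the same. That brings us to the fork itself: path 2 and path 1 lie too close to name a winner. What about the two products? Here the reaction energy in electronic energy between the separate, relaxed molecules of the two sides at ωB97M-V/def2-TZVP//B3LYP-D3(BJ)/def2-SVP in the gas phase on path 1, -83.0 kcal/mol, and that on path 2, -83.2 kcal/mol, are about the same.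

Next we look at the transition states themselves. The bond orders are of Wiberg's kind, in the IAO basis and the charges are IAO charges, at B3LYP-D3(BJ)/def2-SVP. Where do these saddle points stand on their paths? We find that the transition state is early in both paths. Side by side, the two paths are about the same in the mean share of their change in bond order that the two forming bonds have made, the charge on C3, the charge on C1 and the synchronicity, all at the transition state. Within each path, does one new bond run in front of the other? For the first pair we take, at the transition state of path 2, C1-C6 and C3-C4 are about equally far along, and likewise at the transition state of path 1, C1-C4 and C3-C6 are about equally far along.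

What do the two alkyne carbons carry at these points? Path 2 shows a charge of -0.11 e on C4 at the transition state of path 2 and a charge of -0.09 e on C6. Path 1 shows a charge of -0.10 e on C4 at the transition state of path 1 and a charge of -0.10 e on C6.

We close with the two barriers once again: the barrier in electronic energy above the separated molecules at B3LYP-D3(BJ)/def2-SVP in the gas phase on path 1, 2.1 kcal/mol, and that on path 2, 2.1 kcal/mol, are about the same.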